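The structures of `C[O:8][C:2][CH2:6]C1CC1>>C[O:8]/[CH:2]=[CH:6]\C1CC1` put a methoxy group on C2, joined through O8, and a cyclopropyl ring on the neighbouring C6. C2 carries no hydrogen, while C6 carries H6 and a second hydrogen.

As drawn, from left to right, this step is a 1,2-shift of hydrogen in a singlet carbene.

Which bonds have to change? H6-C6 breaks and H6-C2 forms. C6-C2 rises to a double bond.

How does the moving hydrogen stand between its two carbons? The optimised structures have H6-C6 measuring 1.11 Å at the reactant end of the path and H6-C2 measuring 1.10 Å at the product end of the path. Between them, the calculation arrives at 1.32 Å for H6-C2 and 1.35 Å for H6-C6 at the transition state.

What motion carries H6 across? The saddle point has a single imaginary frequency of 1304i cm-1. H6-C2 makes up 38% of the stretching of the two forming and breaking bonds in the imaginary mode, and H6-C6 makes up 62% of the stretching of the two forming and breaking bonds in the imaginary mode.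

How far has each bond come at that point? The bond orders are of Wiberg's kind, in the IAO basis and the charges are IAO charges, at B3LYP-D3(BJ)/def2-SVP. The saddle point shows H6-C2 with a bond order of 0.47 at the transition state and H6-C6 with a bond order of 0.44. H6-C2 has covered 48% of the way to its product bond order, and H6-C6 has covered 52% of the way to its product bond order.

And the bonds from C2 to its other two neighbours? Here the calculation has C6-C2 with a bond order of 1.42 and O8-C2 with a bond order of 1.14.

Where does electron density go as H6 crosses over? For C6, the computed charges are -0.26 e on C6 at the reactant end of the path and -0.14 e on C6 at the transition state. For C2, they are -0.06 e on C2 at the reactant end of the path and -0.15 e on C2 at the transition state.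

Where between reactant and product does the saddle point lie? The two forming and breaking bonds have made 50% of their change in bond order on average, and the transition state is central.

Is there any halt on the way from one structure to the other? The path runs in one stage.

How high is the climb? Unless something else is named, barriers are counted from the minimum at the reactant end of the path and given in free energy (low modes after Grimme, 1 M), in the gas phase, at ωB97M-V/def2-TZVP//B3LYP-D3(BJ)/def2-SVP. The calculation gives an 18.2 kcal/mol barrier in free energy (low modes after Grimme, 1 M) above the minimum at the reactant end of the path at ωB97M-V/def2-TZVP//B3LYP-D3(BJ)/def2-SVP in the gas phase.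

Where does the step end? The enol ether comes with a -39.0 kcal/mol reaction energy in free energy (low modes after Grimme, 1 M) between the minima at the two ends of the path at ωB97M-V/def2-TZVP//B3LYP-D3(BJ)/def2-SVP in the gas phase.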